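On seeing the structures, the forecaster thought of a very reactive and strongly electrophilic radical approaching a ring. As drawn, the reaction is `C1(C(=O)O)C(Cc2[cH:3][cH:7][c:8]([N+]([O-])=O)cc2C=1)=O.[C:6](F)(F)F>>O=C1C(C(O)=O)=CC2C=[C:8]([C@@H:7]([C:6](F)(F)F)[CH:3]C=2C1)[N+]([O-])=O`. The drawing shows an attack of a small carbon radical at a ring carbon of a six-membered aromatic ring.

The substrate has two fused six-membered rings. One is aromatic as drawn and carries the nitro group on C8, while the other bears the carboxylic acid group and a ketone. C7 bears a hydrogen and lies between C8 and C3. In the product, C7-C6 is the new bond, C7 keeps its hydrogen and the unpaired electron is drawn on C3. C7-C3 becomes a single bond, and C8-C7 becomes a single bond as well.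

The forecaster reasoned that such a radical and a strong new carbon-carbon bond would give an early transition state. It argued that the nitro group and the conjugated keto acid fragment would drain electron density from the ring. It expected this drain to weaken the polar stabilisation that an electrophilic radical would normally gain. It also expected slight electrostatic repulsion between the nitro group and the incoming fluorines. Against this, it expected the extended conjugation to spread the developing radical. It also expected some long-range attraction from the large molecule. The forecaster judged that these effects would offset the deactivation only partly. It concluded that the barrier should lie slightly above that of an unactivated arene. It pictured the forming C7-C6 bond as long at the saddle point, far from its final length. The forecaster reasoned that the deactivation would push this bond a little later than in the earliest cases.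

Both geometries and energies rest on OrbMol v2, which is a neural network potential. Numbers mean gas-phase electronic energy, counted from the separated molecules.

For the addition of the radical to C7, the calculation yields a barrier of 2.4 kcal/mol. The blind forecast of 5.0 kcal/mol for the barrier was 2.6 kcal/mol too high. The step also carries a reaction energy of -26.9 kcal/mol, between the isolated, relaxed molecules of both sides. The path was followed from a single starting conformer.

Around C7, the ring shows a C7-C3 distance of 1.38 Å at the start of the path, beside a C8-C7 separation of 1.38 Å at the start of the path. Next come C7-C3 at 1.41 Å in the transition state and C8-C7 at 1.40 Å at the saddle. Then come C7-C3 at 1.50 Å at the path's end and C8-C7 at 1.49 Å at the end of the path.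

The new bond itself comes to C7-C6 at 1.54 Å at the product end. The optimised saddle point has C7-C6 of length 2.27 Å in the transition structure. The guess of 2.28 Å for C7-C6 came out 0.01 Å too long. The potential was built to copy ωB97M-V with def2-TZVPD. A correction fitted to DFT on related steps raised the energy of the separated reactants by four tenths of a kcal/mol.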